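How far have the new bonds formed at the saddle point, and how high is the barrier, when the cyclohexyl nitrile oxide meets the vinyl group of this large polycyclic substrate? The step as drawn is `c1cnc(N)cc1SCC(=O)O[C@H]1[C@]2(C)[C@H](C)CC[C@@]3([C@H]([C@H](O)[C@](C)([CH:1]=[CH2:6])C1)C)CCC([C@H]32)=O.[C:4](#[N+:9][O-:8])C1CCCCC1>>c1(cc(ncc1)N)SCC(=O)O[C@H]1[C@]2([C@@H]3C(=O)CC[C@]3([C@@H](C)[C@@H]([C@](C)([C@H:1]3[O:8][N:9]=[C:4]([CH2:6]3)C3CCCCC3)C1)O)CC[C@H]2C)C`. The drawing shows a cycloaddition of a nitrile oxide to a terminal alkene.

The structures settle which atoms take part. In the substrate, C1 and C6 make up the vinyl group. C6 is a methylene end and carries two hydrogens, while C1 carries one hydrogen and is bonded to a quaternary ring carbon with a methyl group on it. The neighbouring ring carbon bears a hydroxyl group. The ketone and the ester group, with its sulfur-linked aminopyridine ring, lie outside the set of reacting atoms. In the cyclohexyl nitrile oxide, C4 bears the cyclohexyl ring and is triple-bonded to N9, and N9 is bonded to O8. N9 has a formal positive charge and O8 a formal negative one.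

Between the two sides, C6-C4 forms and C1-O8 forms. C6-C1 becomes single. C4-N9 is drawn as a triple bond in the reactant and as a double bond in the product. The product holds a new five-membered ring, made of three carbons, one nitrogen and one oxygen.

Several questions remain open. How far apart are the new bonding partners at the transition state? How much bond order have they gained there, and what remains of the bonds of the reactants? In which direction does charge pass between the two molecules? OrbMol v2 (a neural network potential) produced both energies and geometries. The potential imitates ωB97M-V with def2-TZVPD. Geometries and energies both include a correction from a small network taught on similar steps at the potential's target DFT level.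

Here, GFN2-xTB yielded the Wiberg bond orders and the charges. The saddle point shows a C6-C4 distance of 2.18 Å and C1-O8 at 2.33 Å. The new bonds appear with a C6-C4 distance of 1.50 Å in the path's last minimum and C1-O8 measuring 1.46 Å in the path's last minimum. Back at the saddle point, the calculation shows a C6-C4 bond order of 0.26 in the transition state and a C1-O8 bond order of 0.17. The bonds present in the reactants show a C6-C1 bond order of 1.70, a C4-N9 bond order of 2.13 and an N9-O8 bond order of 1.32. As for the charge, the substrate has given up electron density at the transition state, and the cyclohexyl nitrile oxide has taken up electron density at the transition state.

The energies come next. For all that comes now, barriers are counted from the separate molecules, in gas-phase electronic energy. How high is the climb? The calculation shows a barrier that comes to 6.9 kcal/mol. And where does the step finish? Computed for the whole step, the two sides are separated by a reaction energy of -56.9 kcal/mol between the separated, relaxed molecules of the two sides. The barrier belongs to one starting conformer. The drawing leaves out a hydrogen bond from a hydroxyl hydrogen to O8, present at all three points.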